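Bonds to make and break, by atom label, in `C/[N:9]=[C:7](\C)[CH-:3][N+:6]#[C:1]c1ccccc1F>>C[n:9]1[c:7](C)[cH:3][n:6][c:1]1-c1ccccc1F`.

The step drawn here, read from left to right, is a ring closure of a C-imidoyl nitrile ylide to an imidazole.

C1-N9 is the one new bond, and no bond has to break outright. On the left stands an open chain: a methyl group on N9, N9 doubly bonded to C7, and C7 carrying a second methyl group and joined by a single bond to C3. C3 is a CH carbon with the formal negative charge. It is bonded to N6, which has the formal positive charge and a triple bond to C1. C1 carries the ortho-fluorophenyl group. On the right stands a neutral imidazole, a five-membered ring of N9, C7, C3, N6 and C1. In a Kekulé drawing of that ring, C7-N9 drops to a single bond and C3-C7 rises to a double bond. C1-N6 is triple on the left and double in that drawing. N9 is bonded to three carbons on the right: its methyl carbon, C7 and C1. C1 has N6, N9 and the aryl carbon as neighbours. N6 carries no substituent, and the formal charges on C3 and N6 are gone.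

A reaction energy is the difference between the reactant and the product, each at its lowest located minimum; both levels are run on one set of geometries, from B3LYP-D3(BJ)/def2-SVP; electronic energies in the gas phase are used throughout.

From M06-2X/def2-TZVP to ωB97M-V/def2-TZVP this step's reaction energy goes from -65.9 kcal/mol to -67.4 kcal/mol; the shift is -1.5 kcal/mol.

Within the class, over 43 counted steps, the same change of level shifts the reaction energy by -1.8 kcal/mol in the median, by -2.5 kcal/mol to -1.3 kcal/mol in eight of ten; this step is among those counted and lies inside that span.

For a further step of this class, the reaction energy at ωB97M-V/def2-TZVP is estimated as the one at M06-2X/def2-TZVP less 1.8 kcal/mol, usually to within 0.7 kcal/mol (how far that span reaches from its median); it is the shift's spread that the margin measures: how near either level comes to the true value is another matter.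

On this step: -65.9 kcal/mol less 1.8 kcal/mol gives -67.7 kcal/mol; the calculation at ωB97M-V/def2-TZVP has -67.4 kcal/mol; the difference, 0.3 kcal/mol, is inside the margin.

How often such an estimate holds was counted on some computed cases of the class; for further cases it may hold less often.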